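`Clc1cccc([C:6]#[N+:7][O-:5])c1.C[C:1]#[CH:8]`

One position varies in this series: the group on C1 of the alkyne. Five groups are tried there, namely methyl, methoxymethyl, methoxy, cyclopropyl and ethoxy. The other partner, `[O-][N+]#Cc1cccc(Cl)c1`, stays the same throughout, and so does the hydrogen on C8.

What do all five share? The methyl case shows it as drawn: `Clc1cccc([C:6]#[N+:7][O-:5])c1.C[C:1]#[CH:8]>>C[c:1]1[c:6](-c2cccc(Cl)c2)[n:7][o:5][cH:8]1`. Two new bonds form, C6-C1 and O5-C8. C6 carries the chlorophenyl ring, and O5 is the oxygen bound to N7, with a formal negative charge as drawn, while N7 bears the positive one. No bond is drawn as broken outright: the five-membered ring of the product keeps the link between C1 and C8 and the one between C6 and N7, and N7 stays bound to O5. In all five members the reacting atoms C1, C8, O5, N7 and C6 form a ring of five atoms at the transition state.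

What differs, then, and where does it sit? The varied group hangs directly on C1, one of the two alkyne carbons that take up a new bond, and in the product it stands on the ring carbon next to C6. Three members attach through carbon: methyl, methoxymethyl (`[CH:8]#[C:1]COC`) and cyclopropyl (`[CH:8]#[C:1]C1CC1`). Two attach through oxygen: methoxy (`[CH:8]#[C:1]OC`) and ethoxy (`[CH:8]#[C:1]OCC`). The methoxymethyl group also holds an oxygen, one carbon removed from C1.

How high is the climb in each case? Here the level is ωB97M-V/def2-TZVP//B3LYP-D3(BJ)/def2-SVP in the gas phase, energies are told in electronic energy and a barrier is measured from the separated molecules, save where something else is named. Among the carbon-bound groups, the barrier in electronic energy above the separated molecules at ωB97M-V/def2-TZVP//B3LYP-D3(BJ)/def2-SVP in the gas phase for the methyl member, 16.8 kcal/mol, is higher than that for the methoxymethyl member, 14.0 kcal/mol. Setting an oxygen-bound group beside the remaining carbon-bound one, the barrier in electronic energy above the separated molecules at ωB97M-V/def2-TZVP//B3LYP-D3(BJ)/def2-SVP in the gas phase for the methoxy member, 15.7 kcal/mol, and that for the cyclopropyl member, 15.4 kcal/mol, are about the same. The ethoxy group completes the set with a barrier for the ethoxy member of 15.8 kcal/mol in electronic energy above the separated molecules at ωB97M-V/def2-TZVP//B3LYP-D3(BJ)/def2-SVP in the gas phase. The five members span a range of 2.8 kcal/mol between the lowest and the highest value of the barrier in electronic energy above the separated molecules at ωB97M-V/def2-TZVP//B3LYP-D3(BJ)/def2-SVP in the gas phase in the series.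

Which other quantity changes from member to member along with the barrier? The reaction energy comes up for inspection here. In rising order of the reaction energy in electronic energy between the separate, relaxed molecules of the two sides at ωB97M-V/def2-TZVP//B3LYP-D3(BJ)/def2-SVP in the gas phase: the ethoxy member, -88.0 kcal/mol, and the methoxy member, -88.0 kcal/mol, about the same; the methoxymethyl member, -85.8 kcal/mol; the cyclopropyl member, -83.3 kcal/mol; the methyl member, -81.9 kcal/mol. Does the lower reaction energy go with the lower barrier in these members? Among the five members, in four of the six pairs that differ in both, the lower barrier in electronic energy above the separated molecules at ωB97M-V/def2-TZVP//B3LYP-D3(BJ)/def2-SVP in the gas phase goes with the lower reaction energy between the separate, relaxed molecules of the two sides, in the other two with the higher: the two do not go one way together. The next question concerns the transition state itself.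

The bond orders are of Wiberg's kind, in the IAO basis, at B3LYP-D3(BJ)/def2-SVP. Where on the path does the saddle point lie, and how far have the new bonds come? The transition state is early in all five members. C6-C1 has covered 22% of the way to its product bond order at the transition state of the methyl member, and O5-C8 has covered 19% of the way to its product bond order. C6-C1 and O5-C8 are about equally far along at the transition state of the methyl member. For the two remaining carbon-bound groups, the two forming bonds have made 20% of their change in bond order on average at the transition state of the methoxymethyl member, and the two forming bonds have made 21% of their change in bond order on average at the transition state of the cyclopropyl member. At the transition state of the methoxymethyl member, C6-C1 and O5-C8 are about equally far along, and C6-C1 and O5-C8 are about equally far along at the transition state of the cyclopropyl member.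

And the two groups with oxygen on C1? C6-C1 has covered 22% of the way to its product bond order at the transition state of the methoxy member, and O5-C8 has covered 18% of the way to its product bond order. C6-C1 has covered 22% of the way to its product bond order at the transition state of the ethoxy member, and O5-C8 has covered 18% of the way to its product bond order.

How evenly do the two bonds change in each member? For the carbon-bound groups the calculation finds a synchronicity of 0.94 at the transition state of the methyl member, a synchronicity of 0.95 at the transition state of the methoxymethyl member and a synchronicity of 0.94 at the transition state of the cyclopropyl member. The two oxygen-bound groups have a synchronicity of 0.91 at the transition state of the methoxy member and a synchronicity of 0.91 at the transition state of the ethoxy member.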